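Serine, `N[CH:9]([C:2](=O)O)[CH2:4][OH:3]`, carries an amino group and one hydrogen on C9, and C9 is bonded to two further reacting atoms: C2, the carbon of the carboxyl group, with its doubly bonded oxygen and its hydroxyl group, and C4, a methylene carbon that bears O3, a hydroxyl oxygen with one hydrogen. The step as drawn is `N[CH:9]([C:2](=O)O)[CH2:4][OH:3]>>N[CH:9]=[CH2:4].O=[C:2](O)[OH:3]`. In this step, as in every member of its class, a carbon-oxygen bond forms, a carbon-carbon bond breaks, a carbon-oxygen bond breaks and a carbon-carbon single bond becomes a double bond; the members are steps that start from one molecule, all from two public data sets and recomputed here. The sorting looks at the changing bonds and at which of them share an atom, at nothing beyond in the molecule; the members hold up to 10 non-hydrogen atoms.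

Which bonds change between these atoms? C2-O3 forms, a new bond from the side chain's hydroxyl oxygen to the carboxyl carbon. C9-C2 breaks, and the carboxyl carbon is lost from the chain. C4-O3 breaks, and C4 is left with its two hydrogens and C9 as its one heavy neighbour. C9-C4 rises to a double bond.

What comes out of it? Two molecules leave the step: vinylamine, `[CH2:4]=[CH:9]N`, and carbonic acid, `O=[C:2](O)[OH:3]`. New in vinylamine is the double bond between C9 and C4, with the amino group and one hydrogen on C9. New in carbonic acid is O3 on C2, which now bears three oxygens.

What shape do the reacting atoms take on the way? At the saddle point C2, O3, C4 and C9 form a ring of four atoms.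

Both barriers are electronic energies in the gas phase, counted from the minimum at the reactant end of the path, on geometries from B3LYP-D3(BJ)/def2-SVP. The barrier of this step: 73.6 kcal/mol at B3LYP-D3(BJ)/def2-SVP; 74.7 kcal/mol at ωB97M-V/def2-TZVP; the move, +1.1 kcal/mol. Eight of ten of the 343 steps of its class computed alike show a move between +0.9 kcal/mol and +6.6 kcal/mol, with a median of +3.6 kcal/mol: this step lies inside that span. What carries over to a next step computed alike is the barrier at B3LYP-D3(BJ)/def2-SVP plus the class's median, with an allowance of 3.0 kcal/mol, as an estimate of the barrier at ωB97M-V/def2-TZVP: eight of ten or more of the counted steps lay inside. Taken as it is, this step's barrier at B3LYP-D3(BJ)/def2-SVP misses the one at ωB97M-V/def2-TZVP by 1.1 kcal/mol; with the median added the sum reads 77.2 kcal/mol and misses by 2.5 kcal/mol: within the allowance; for this one step adding the median widens the miss. This step belongs to the 343 steps counted.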